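`C[Si](C)(C)/[CH:5]=[CH:8]/[CH2:3][S:1][C:9]#[N:4]>>C[Si](C)(C)[C@@H:5]([CH:8]=[CH2:3])[N:4]=[C:9]=[S:1]`

`C/[CH:5]=[CH:8]/[CH2:3][S:1][C:9]#[N:4]>>C[C@@H:5]([CH:8]=[CH2:3])[N:4]=[C:9]=[S:1]`

The pair shown is made of two reactions of a single class: from left to right as drawn, a [3,3]-sigmatropic rearrangement of an allylic cyanate or thiocyanate to an isocyanate or isothiocyanate each time.

One group is the single change between the two structures: the trimethylsilyl member has a trimethylsilyl group on C5 where the methyl member has a methyl group. Note for later: the atom labels are the same in both members, so each bond change goes for both. The left-hand side of each reaction is an allylic thiocyanate. Its three-carbon chain runs C3, C8, C5, with the alkene at the C5 end; the methylene carbon C3 carries S1, and S1 carries the cyano group, C9 and N4. The right-hand side is an isothiocyanate whose nitrogen N4 sits on C5, and the alkene is now at the C3 end, with C3 as a methylene terminus. The right-hand side has the new bond N4-C5, and S1-C3 is gone. In the drawing, C3-C8 rises to a double bond, C8-C5 drops to a single bond, C9-S1 rises to a double bond, and N4-C9 is triple on the left and double on the right. The changed group sits directly on C5, an atom whose bonds change: on the left-hand side C5 is an alkene carbon, and on the right-hand side it is the carbon bearing N4.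

Lower means more negative or less positive, and a lower member is named only where the two differ by more than 1.0 kcal/mol; one definition serves both members: right-hand side less left-hand side, taken between the reactant and the product, each at its lowest located minimum; the four reaction energies are computed at B3LYP-D3(BJ)/def2-SVP for the gas phase; the four numbers rest on the structures optimised at B3LYP-D3(BJ)/def2-SVP, on which the harmonic frequencies are computed at the same level; in the zero-point-corrected energy each molecule's electronic energy is raised by the zero-point energy of its harmonic vibrations.

The trimethylsilyl member's reaction energy in electronic energy amounts to -12.6 kcal/mol, the methyl member's to -10.2 kcal/mol; the difference comes to 2.4 kcal/mol, and the lower value belongs to the trimethylsilyl member.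

In the zero-point-corrected energy the trimethylsilyl member shows a reaction energy of -11.9 kcal/mol, the methyl member one of -9.2 kcal/mol: a difference of 2.7 kcal/mol, and the trimethylsilyl member lies lower.

On paper, the methyl member's reaction forwards and the trimethylsilyl member's backwards add up to an exchange, whose energy is the methyl member's reaction energy less the trimethylsilyl member's.

The shifts from electronic energy to the zero-point-corrected energy are +0.7 kcal/mol (the trimethylsilyl member) and +1.0 kcal/mol (the methyl member); the difference reads +2.4 kcal/mol in electronic energy and +2.7 kcal/mol in the zero-point-corrected energy and so changes by 0.3 kcal/mol.

For 205 pairs from 147 reactions of the class, a reaction energy shifts by 0.4 kcal/mol in the median, a difference by 0.2 kcal/mol (sizes only); eight in ten differences change by 0.4 kcal/mol at most; for the 151 pairs that can be ranked in electronic energy, the ranking in the zero-point-corrected energy is the same in 148, reversed in none and too close to call in 3; this pair is part of that count.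

In the case of one more pair from this class, estimate the difference in the zero-point-corrected energy by the one in electronic energy; eight times out of ten the two lie within 0.4 kcal/mol; of the 151 ranked pairs the ranking survives in 148; one reaction energy alone shifts by 0.4 kcal/mol in the median, at least double the 0.2 kcal/mol of a difference; the accuracy of the harmonic treatment is not what these counts test.

Held against that rule, this pair's difference changes by 0.3 kcal/mol, within the rule's 0.4 kcal/mol; in electronic energy as in the zero-point-corrected energy, the lower reaction energy belongs to the trimethylsilyl member.

How often such an estimate holds was counted on some computed cases of the class; for further cases it may hold less often.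

For steps of this kind the more reliable ωB97M-V/def2-TZVP puts the electronic reaction energy about 6 kcal/mol higher than B3LYP-D3(BJ)/def2-SVP does.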